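`C=CC[N+:5](=[CH2:1])[O-:9].O=[N+]([O-])[CH:6]=[CH2:8]`

The reacting atoms form a ring of five: C1, N5 and O9 of the first partner, `C=CC[N+:5](=[CH2:1])[O-:9]`, and C6 and C8 of the second, `O=[N+]([O-])[CH:6]=[CH2:8]`. In the first partner N5 bears a formal positive charge, an allyl group and a double bond to the methylene carbon C1, while O9 bears the formal negative charge. In the second partner the nitro group stands on C6, and C8 is the unsubstituted methylene end of the double bond. The product `C=CC[N:5]1[CH2:1][C@H:6]([N+](=O)[O-])[CH2:8][O:9]1` is a saturated ring of five atoms in which N5 keeps its allyl group and C6 keeps its nitro group. Two bonds form as drawn. C1-C6 forms between the two carbon atoms, and O9-C8 forms between the oxygen and the methylene end. Within the partners, C1-N5 drops to a single bond and C6-C8 drops to a single bond. The allyl double bond takes no part in the step. The transition state has the endo shape.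

Several things are open. Does the path hold an intermediate? Where on the path does the transition state lie, and how high is it? How far has each of the two new bonds come at a given point?

Some conventions come in front of the numbers: by bond order is meant the Wiberg bond order in the IAO basis, by charge the IAO charge. For the energies, what follows is electronic energy at B3LYP-D3(BJ)/def2-SVP in the gas phase wherever nothing else is named, with each barrier counted from the complex of the two partners.

As to the shape of the profile, the path runs in one stage. The place to look at near the reactant end is the pair of contacts that close the ring, carbon to carbon and oxygen to carbon. The calculation finds that at 2% of the stretch of the path in which the bonds change the electronic energy at B3LYP-D3(BJ)/def2-SVP in the gas phase is 1.6 kcal/mol above the complex of the two partners, with C1-C6 at 2.77 Å (bond order 0.06), O9-C8 at 2.36 Å (0.13).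

The next thing to ask is where the top of the profile stands. On this scale the transition state lies at 50% of the stretch of the path in which the bonds change, and judged by how far the bond changes have come, the transition state is central. At that place at 50% of the stretch of the path in which the bonds change the electronic energy at B3LYP-D3(BJ)/def2-SVP in the gas phase is 9.0 kcal/mol above the complex of the two partners, with C1-C6 at 2.24 Å (bond order 0.33), O9-C8 at 1.90 Å (0.49). The climb comes out as a 9.0 kcal/mol barrier in electronic energy above the complex of the two partners at B3LYP-D3(BJ)/def2-SVP in the gas phase. A single-point energy on the same geometries yields a 10.8 kcal/mol barrier in electronic energy above the complex of the two partners at ωB97M-V/def2-TZVP//B3LYP-D3(BJ)/def2-SVP in the gas phase.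

How far along does each new bond reach the middle of its own change? For the carbon-carbon contact, C1-C6 is half changed at 62% of the stretch of the path in which the bonds change. For the oxygen-carbon contact, O9-C8 is half changed at 52% of that stretch.

What remains is the product end of the path, where the same two distances and their bond orders tell how closely the ring already has the bonds of the drawn product. In the computed profile, at 98% of the stretch of the path in which the bonds change the electronic energy at B3LYP-D3(BJ)/def2-SVP in the gas phase is 16.2 kcal/mol below the complex of the two partners, with C1-C6 at 1.66 Å (bond order 0.89), O9-C8 at 1.49 Å (0.92).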